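`COc1cccc([C@H:7]2[CH:6]=[C:1](C(F)(F)F)[O:4]2)c1>>COc1cccc(/[CH:7]=[CH:6]/[C:1](C(F)(F)F)=[O:4])c1` is the 3-methoxyphenyl member's reaction, and `FC(F)(F)[C:1]1=[CH:6][C@@H:7](C2CC2)[O:4]1>>FC(F)(F)[C:1](/[CH:6]=[CH:7]/C1CC1)=[O:4]` is the cyclopropyl member's. The two reactions shown share their class: either one, taken from left to right as drawn, is a four-electron ring opening of a 2H-oxete.

Both left-hand sides hold a four-membered ring of one oxygen and three carbons, with a trifluoromethyl group on one ring carbon. The ring runs from O4 to C1, on to C6 and C7, and back to O4, and its double bond lies between C1 and C6. C1 carries the trifluoromethyl group, and C6 and C7 carry one hydrogen each. Both right-hand sides hold an open chain, a ketone with its carbonyl at C1. In both reactions the O4-C7 bond breaks and the ring is gone. C1-C6 drops to a single bond. C6-C7 rises to a double bond, drawn trans, and O4-C1 rises to a double bond. The one group changed is the substituent on C7, and it sits directly on an atom whose bonds change. On the left-hand side C7 is the ring carbon bonded to O4, a stereocentre as drawn. On the right-hand side C7 is an end of the new double bond, with C6 between it and C1. In the 3-methoxyphenyl member a benzene ring is attached to C7, and its methoxy group stands at the meta position, away from the atoms whose bonds change. The cyclopropyl group is a three-membered carbon ring attached through one of its carbons.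

What is compared throughout is the reaction energy at B3LYP-D3(BJ)/def2-SVP in the gas phase; right-hand side less left-hand side, taken between the reactant and the product, each at its lowest located minimum: that is either member's reaction energy; the four numbers rest on the structures optimised at B3LYP-D3(BJ)/def2-SVP, on which the harmonic frequencies are computed at the same level; which member has the lower, that is the more negative, reaction energy is said only for differences above 1.0 kcal/mol; the conditions behind a free energy are an ideal gas at 1 atm for each molecule, and 298.15 K. Taken in electronic energy, the reaction energy is -32.8 kcal/mol in the 3-methoxyphenyl member's case and -30.8 kcal/mol in the cyclopropyl member's; the difference comes to 2.0 kcal/mol, and the lower value belongs to the 3-methoxyphenyl member. The reaction energies in free energy are -33.9 kcal/mol (the 3-methoxyphenyl member) and -32.3 kcal/mol (the cyclopropyl member), so that the 3-methoxyphenyl member lies 1.6 kcal/mol lower. The difference, the cyclopropyl member's reaction energy less the 3-methoxyphenyl member's, is what a formal exchange would cost or give: the cyclopropyl member's reaction forwards together with the 3-methoxyphenyl member's backwards. The shifts from electronic energy to free energy are -1.1 kcal/mol (the 3-methoxyphenyl member) and -1.5 kcal/mol (the cyclopropyl member); the difference between the two changes by 0.4 kcal/mol, from +2.0 kcal/mol to +1.6 kcal/mol. The count for this class covers 368 pairs built from 264 reactions: one reaction energy shifts by 1.4 kcal/mol and a pair's difference by 0.4 kcal/mol (median sizes); in eight pairs out of ten the difference changes by 0.7 kcal/mol at most; ranking is possible in electronic energy for 303 pairs: in free energy the ranking comes out the same in 290, opposite in none, too close to call in 13; this pair is part of that count. For a pair of the class that was not counted, the difference in electronic energy serves as the estimate in free energy, to within 0.7 kcal/mol eight times out of ten; of the 303 ranked pairs the ranking survives in 290; for a single reaction energy the median shift is 1.4 kcal/mol, two times the difference's 0.4 kcal/mol or more; agreement between the two settings is counted; the accuracy of the harmonic treatment is a separate matter. Held against that rule, this pair's difference changes by 0.4 kcal/mol, within the rule's 0.7 kcal/mol; the 3-methoxyphenyl member stays the lower member, in electronic energy and in free energy.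

How often such an estimate holds was counted on some computed cases of the class; for further cases it may hold less often.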